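A: Take this ketone and iridium hydride side by side, `Clc1ccc([C:3](COc2ccccc2C2CC2)=[O:7])cn1.[IrH+:1]<-1<-2<-3<-4<-5([N:5](CC[NH2:4]1)S(C)(=O)=O)<-[c-]1([c]5([c]4([c]3([c]21C)C)C)C)C>>Clc1ccc([C@@H:3](COc2ccccc2C2CC2)[OH:7])cn1.[Ir+:1]<-1<-2<-3<-45([N:5](CC[NH:4]5)S(C)(=O)=O)<-[c]5([c]4([c]1(C)[c]3(C)[c-]25C)C)C`, and begin with the bonds. In the drawing C3-H1 and O7-H4 form, and Ir1-H1 and N4-H4 break.

B: The step is the reduction of a carbonyl group by an iridium hydride and the amine bound beside it.

A: What does the metal hold?

B: In the starting complex Ir1 bears pentamethylcyclopentadienyl and a mesylated ethylenediamine. N4 and N5 both sit on Ir1, tied together by their carbon bridge. H1 sits on Ir1 and H4 on N4. O7 sits on C3, which also carries a chloropyridine ring and a methylene group tied through oxygen to a phenyl ring with a cyclopropyl substituent.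

A: The origin of structures and energies is the neural network potential OrbMol v2. The drawing still leaves questions open. What is the overall charge?

B: The whole is neutral, as the charges drawn on the metal and on its ring cancel.

A: Are the partners apart at either end of the step?

B: At the start and at the end the two molecules form one complex.

A: How do they sit against each other?

B: In the arrangement computed, the aromatic ring on C3 faces the ring ligand of Ir1.

A: Now the shape at the three points. What happens to the bonds that break?

B: In the starting form Ir1-H1 is 1.59 Å, at the top of the barrier 1.92 Å. N4-H4 is 1.02 Å in the starting form and 1.15 Å at the top of the barrier.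

A: How far along is the transfer at the transition state?

B: The hydride still bridges metal and carbon at the saddle point, nearer to carbon, while the proton is on the move. At the top of the barrier the angle Ir1-H1-C3 comes to 150°.

A: And the bonds that form?

B: C3-H1 runs from 1.23 Å at the top of the barrier to 1.09 Å in the final form. In the final form O7-H4 comes to 0.98 Å. No length is given for O7-H4 at the transition state, where the method is less sure.

A: What of the carbonyl group?

B: O7-C3 is 1.32 Å at the top of the barrier, against 1.22 Å in the starting form and 1.41 Å in the final form.

A: And the nitrogens on the metal?

B: Ir1-N4 is 2.14 Å in the starting form, 2.09 Å at the top of the barrier and 1.98 Å in the final form. Ir1-N5 is 2.14 Å in the starting form, 2.08 Å at the top of the barrier and 2.02 Å in the final form.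

A: Then the energies, please.

B: OrbMol v2 imitates ωB97M-V/def2-TZVPD; a small network taught at this level on similar steps corrected the electronic energies. Electronic energies include no zero-point energy, and a hydrogen moves in this step. The zero is the first minimum, in gas-phase electronic energy. The path begins with a climb of 22.6 kcal/mol to the saddle point. The barrier starts from a single arrangement and conformer of the partners, and a lower one is not ruled out. The step ends 3.8 kcal/mol above its start.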